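`c1ccc(S[C:9]([O:3][CH2:5][CH:4]=[CH2:7])=[S:1])nc1`

The ring in which the bonds change has six atoms, S1, C9, O3, C5, C4 and C7, and at the saddle point it has the chair shape. These atoms carry their labels in the reaction as drawn: `c1ccc(S[C:9]([O:3][CH2:5][CH:4]=[CH2:7])=[S:1])nc1>>c1ccc(S[C:9](=[O:3])[S:1][CH2:7][CH:4]=[CH2:5])nc1`. In the reactant, C9 is the central carbon of a thiocarbonyl group, doubly bonded to the sulfur S1 and singly bonded to the oxygen O3. A third substituent on C9 is an unlabelled sulfur, which links it to a pyridine ring at the ring carbon next to the nitrogen. O3 bears an allyl group: the methylene carbon C5 is joined to C4, and C4 is doubly bonded to the terminal methylene carbon C7. C5, C4 and C7 carry hydrogens and no other group. In one step, the new bond S1-C7 forms and O3-C5 breaks. In the same step, C9-O3 rises to a double bond, S1-C9 drops to a single bond, C5-C4 rises to a double bond and C4-C7 drops to a single bond. In the product, C9 bears O3 as a carbonyl oxygen, and S1 bears the allyl group through C7, with C5 as its terminal methylene carbon.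

33 reactions that we have computed ourselves make up a card (the numbers of one class's reactions, counted together) of this reaction's class: each is, as drawn, a [3,3] rearrangement of an O-allylic thiono compound to the S-allylic thiolo compound, drawn as one step; without exception they start from an O-allyl S-methyl xanthate or an O-allyl N,N-dimethylthionocarbamate with a group on the middle carbon of the allyl part, or an O-allyl thionoester or xanthate whose allyl part bears no group; where a reaction has more than one path, the card counts the one that passes through a chair-shaped saddle point. All energies here are electronic, at ωB97M-V/def2-TZVP//B3LYP-D3(BJ)/def2-SVP in the gas phase, and a barrier is measured from the minimum at the reactant end of the path. The card's barriers: median 24.8 kcal/mol; eight in ten from 19.8 kcal/mol to 27.2 kcal/mol. Tried on its own members, each left out in turn, the median of the others misses the calculated barrier by 2.9 kcal/mol on the mean; 55% of these estimates lie within two kcal/mol. The card's estimate for this reaction, made without it, comes to 24.7 kcal/mol. Computed, this reaction's barrier comes to 26.4 kcal/mol. This reaction's barrier falls inside the span of eight of ten of the card's barriers. The estimate came out 1.7 kcal/mol too low, a miss smaller than the card's mean error of 2.9 kcal/mol. At the saddle point, eight of ten of the card's reactions show S1-C7 at 2.57 Å to 2.71 Å; estimate 2.64 Å, calculation 2.71 Å; eight of ten of the card's reactions show O3-C5 at 1.90 Å to 1.92 Å; estimate 1.91 Å, calculation 1.90 Å.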